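`O=[C:7]1[CH2:4][CH:3]=[C:5](Cl)[C@H:1](c2ccccc2)[O:9]1`

Two bonds have to break in the step on the board, C4-C7 and C1-O9, and you can find both in this reaction: `O=[C:7]1[CH2:4][CH:3]=[C:5](Cl)[C@H:1](c2ccccc2)[O:9]1>>O=[C:7]=[O:9].Cl/[C:5]([CH:3]=[CH2:4])=[CH:1]/c1ccccc1`. The step drawn here, read from left to right, is a retro-hetero-Diels-Alder loss of carbon dioxide from a 3,6-dihydro-2-pyranone to a diene.

So what are you looking at on the left? The reactant `O=[C:7]1[CH2:4][CH:3]=[C:5](Cl)[C@H:1](c2ccccc2)[O:9]1` is one six-membered ring, built from C7, C4, C3, C5, C1 and O9, with a phenyl group hanging from it. C7 is the carbonyl carbon: it carries an oxygen outside the ring and is bonded to O9 and to the methylene carbon C4. C4 is joined to C3, which bears one hydrogen and is double-bonded to C5. C5 carries the chlorine. C1 carries the phenyl group and one hydrogen, closes the ring through O9, and is the one stereocentre of the molecule.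

And what has to be made? Look for a pair of atoms that are apart on the left and bonded on the right, and you find none: every other change is one of bond order, on a bond already there. Cutting C4-C7 and C1-O9 splits the ring into two molecules. C7 and O9 leave with the carbonyl oxygen as carbon dioxide, and O9-C7 rises to a double bond. In the open chain of four carbons that stays behind, C4-C3 rises to a double bond, C5-C1 rises to a double bond, and C3-C5 drops to a single bond. What do the reacting atoms bear now? C4 is a terminal methylene, C5 has its chlorine, and C1 has its phenyl group and hydrogen, on a double bond that puts chlorine and phenyl on opposite sides as drawn.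

Counted from the reactant at its lowest located minimum: electronic energies, gas phase, geometries from B3LYP-D3(BJ)/def2-SVP throughout. The barrier of this step: 48.2 kcal/mol at M06-2X/def2-TZVP; 47.5 kcal/mol at ωB97M-V/def2-TZVP; the move, -0.7 kcal/mol. Among the 476 steps of its class computed alike the median move is -1.4 kcal/mol; between -1.8 kcal/mol and -0.9 kcal/mol lie eight of ten: this step lies over the upper end of that span. Add the class's median to a barrier at M06-2X/def2-TZVP: in eight of ten or more of these steps the sum lay within 0.5 kcal/mol of the barrier at ωB97M-V/def2-TZVP; on a next step of the class allow for as much. Held against this step: the sum, 46.8 kcal/mol, lies 0.7 kcal/mol from the barrier at ωB97M-V/def2-TZVP, 47.5 kcal/mol: outside the allowance.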